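I start with the ring in which the bonds change, and I read it off the drawing: `CC(=O)/[CH:9]=[N+:1](/C)[O-:5].CC(=O)N[CH:8]=[CH2:3]>>CC(=O)N[C@@H:8]1[O:5][N:1](C)[C@@H:9](C(C)=O)[CH2:3]1`. Five reacting atoms form that ring at the saddle point: C9, N1, O5, C8 and C3. On the left, C9 carries the acetyl group and is double-bonded to N1. N1 holds a methyl group and O5, with a positive formal charge on N1 and a negative one on O5. In the partner, C8 bears the acetamido group and is double-bonded to the methylene end, C3. The step drawn here, read from left to right, is a 1,3-dipolar cycloaddition of a nitrone to an alkene.

Now I commit to the bookkeeping. Two bonds form: C9-C3 and O5-C8. C9-N1 drops to a single bond. C3-C8 drops to a single bond. The saddle point is endo, with the carbonyl of the acetyl group on C9 turned s-trans to the C9-N1 bond. It was optimised, with the minima on both sides, at B3LYP-D3(BJ)/def2-SVP in the gas phase. Every other level is a single point on those structures.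

So I have open questions. How high is the barrier at the level of the geometry? How far does that number differ at each of the other levels? And what becomes of the reaction energy?

Unless something else is named, barriers are counted from the separated molecules and given in electronic energy, in the gas phase, at B3LYP-D3(BJ)/def2-SVP.

I take the shifts next. I go through the two levels that keep the basis set of the geometry's level, then the one with a basis set of its own. Going from B3LYP-D3(BJ)/def2-SVP to PBE0-D3(BJ)/def2-SVP//B3LYP-D3(BJ)/def2-SVP, in electronic energy in the gas phase, lowers the barrier, counted from the separated molecules, by 1.1 kcal/mol. For the next level, going from B3LYP-D3(BJ)/def2-SVP to ωB97X-D/def2-SVP//B3LYP-D3(BJ)/def2-SVP, in electronic energy in the gas phase, raises the barrier, counted from the separated molecules, by 2.3 kcal/mol. I turn to the remaining level, where going from B3LYP-D3(BJ)/def2-SVP to M06-2X/6-31G(d)//B3LYP-D3(BJ)/def2-SVP, in electronic energy in the gas phase, raises the barrier, counted from the separated molecules, by 2.2 kcal/mol.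

Now the barriers themselves, in that order. I begin from the geometry's own level, and the calculation gives a barrier of 7.9 kcal/mol in electronic energy above the separated molecules at B3LYP-D3(BJ)/def2-SVP in the gas phase. Next comes a barrier of 6.8 kcal/mol in electronic energy above the separated molecules at PBE0-D3(BJ)/def2-SVP//B3LYP-D3(BJ)/def2-SVP in the gas phase. Then I write down a barrier of 10.2 kcal/mol in electronic energy above the separated molecules at ωB97X-D/def2-SVP//B3LYP-D3(BJ)/def2-SVP in the gas phase. The set closes with a barrier of 10.1 kcal/mol in electronic energy above the separated molecules at M06-2X/6-31G(d)//B3LYP-D3(BJ)/def2-SVP in the gas phase.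

What about the whole step, level by level, in the same order?

I begin with a reaction energy of -27.1 kcal/mol in electronic energy between the separate, relaxed molecules of the two sides at B3LYP-D3(BJ)/def2-SVP in the gas phase. Next stands a reaction energy of -34.3 kcal/mol in electronic energy between the separate, relaxed molecules of the two sides at PBE0-D3(BJ)/def2-SVP//B3LYP-D3(BJ)/def2-SVP in the gas phase. Then comes a reaction energy of -35.1 kcal/mol in electronic energy between the separate, relaxed molecules of the two sides at ωB97X-D/def2-SVP//B3LYP-D3(BJ)/def2-SVP in the gas phase. I finish with a reaction energy of -37.7 kcal/mol in electronic energy between the separate, relaxed molecules of the two sides at M06-2X/6-31G(d)//B3LYP-D3(BJ)/def2-SVP in the gas phase.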